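Two bonds have to break in `O=[S:9]1(=O)[CH2:1][CH:4]=[CH:3][CH:2]=[C:6](Cc2ccccc2)[CH2:5]1>>O=[S:9]=O.c1ccc(C[C:6](/[CH:2]=[CH:3]\[CH:4]=[CH2:1])=[CH2:5])cc1`: C1-S9 and C5-S9. As drawn, from left to right, this step is a cheletropic loss of sulfur dioxide from a 2,7-dihydrothiepine 1,1-dioxide to a hexa-1,3,5-triene whose middle double bond is cis along the chain.

On the left stands one molecule, `O=[S:9]1(=O)[CH2:1][CH:4]=[CH:3][CH:2]=[C:6](Cc2ccccc2)[CH2:5]1`, a seven-membered ring with one sulfur and six carbons. The sulfur, S9, carries two oxygens, each by a double bond, and its two ring bonds run to C1 and C5. Both of those carbons are methylene groups. The ring holds two carbon-carbon double bonds, C4-C3 and C2-C6, joined through the single bond C3-C2.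

On the right stand two molecules. One is sulfur dioxide, `O=[S:9]=O`, in which S9 has no carbon partner. The other is the open-chain triene `[CH2:1]=[CH:4]/[CH:3]=[CH:2]\[C:6](=[CH2:5])Cc1ccccc1`, with its six chain carbons in a row from C1 through C4, C3, C2 and C6 to C5. The product side has no connection between atoms that were apart in the ring; what changes in the chain is where its double bonds stand. C1-C4 rises to a double bond, C3-C2 rises to a double bond, and C6-C5 rises to a double bond. C4-C3 drops to a single bond, and C2-C6 drops to a single bond. The two methylene carbons become the two ends of the chain, each with its two hydrogens. C6, next to C5, bears a benzyl group, a methylene linked to a phenyl ring, and C4, next to C1, bears a hydrogen.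

One set of geometries, optimised at B3LYP-D3(BJ)/def2-SVP, serves both levels; all energies are electronic energies in the gas phase; each reaction energy is taken between the separate, relaxed molecules of the two sides. For this step the calculation gives a reaction energy of 17.2 kcal/mol at B3LYP-D3(BJ)/def2-SVP and of 20.0 kcal/mol at B3LYP-D3(BJ)/def2-TZVP; that is a shift of +2.8 kcal/mol. For this class (137 counted steps), the median shift is +3.2 kcal/mol and eight of ten fall between +1.7 kcal/mol and +3.9 kcal/mol; this step, one of those counted, lies inside that span. As to a further step of the class, add 3.2 kcal/mol to the value at B3LYP-D3(BJ)/def2-SVP, and the result estimates that step's reaction energy at B3LYP-D3(BJ)/def2-TZVP; 1.5 kcal/mol is the margin (how far that span reaches from its median); that margin is on the change of level alone. On this step: 17.2 kcal/mol plus 3.2 kcal/mol gives 20.4 kcal/mol; the calculation at B3LYP-D3(BJ)/def2-TZVP has 20.0 kcal/mol; the difference, 0.4 kcal/mol, is inside the margin.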